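`CC[C:5](=O)[O:1]/[C:9](C)=[N:6]/c1ccncc1`

I start at the carbonyl carbon C5. It carries an ethyl group and a doubly bonded oxygen, and its third neighbour is O1. O1 links it to C9. C9 carries a methyl group and is doubly bonded to N6. N6 carries a pyridine ring, attached through the ring carbon opposite the ring nitrogen. I write the step out: `CC[C:5](=O)[O:1]/[C:9](C)=[N:6]/c1ccncc1>>CC[C:5](=O)[N:6](c1ccncc1)[C:9](C)=[O:1]`. As drawn, from left to right, this step is a Mumm rearrangement.

Now I compare the two sides of the arrow. N6-C5 forms. O1-C5 breaks. C9-O1 rises to a double bond. C9-N6 drops to a single bond. On the left, O1 stands between two carbons. On the right, it is bonded to C9 alone. N6 ends with three carbon neighbours: C5, C9 and the ring carbon. The ethyl group, the methyl group and the pyridine ring are untouched as drawn.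

The saddle point and the minima on both sides were optimised at B3LYP-D3(BJ)/def2-SVP. Every other level is a single point on those geometries. That leaves me with questions. What does going to each other level do to the barrier? How high is the barrier at each level? What is the reaction energy at each level?

I fix the convention before any number. What follows is electronic energy at B3LYP-D3(BJ)/def2-SVP in the gas phase, with each barrier counted from the reactant at its lowest located minimum, wherever nothing else is named.

I take the shifts now, one level at a time. I begin with a change of basis set alone, to B3LYP-D3(BJ)/6-31G(d). With B3LYP-D3(BJ)/def2-SVP as the reference, B3LYP-D3(BJ)/6-31G(d)//B3LYP-D3(BJ)/def2-SVP moves the barrier, counted from the reactant at its lowest located minimum, by no more than 0.1 kcal/mol, in electronic energy in the gas phase: the two values count as about the same. Next I look at the dispersion term. At B3LYP-D3(BJ)/def2-SVP, in electronic energy, the D3(BJ) dispersion term lowers the barrier, counted from the reactant at its lowest located minimum, by 1.3 kcal/mol. Now I keep the basis set and change the functional, to PBE0-D3(BJ)/def2-SVP. With B3LYP-D3(BJ)/def2-SVP as the reference, PBE0-D3(BJ)/def2-SVP//B3LYP-D3(BJ)/def2-SVP moves the barrier, counted from the reactant at its lowest located minimum, by no more than 0.2 kcal/mol, in electronic energy in the gas phase: the two values count as about the same. Another functional on that basis set is ωB97X-D/def2-SVP. With B3LYP-D3(BJ)/def2-SVP as the reference, ωB97X-D/def2-SVP//B3LYP-D3(BJ)/def2-SVP gives a barrier, counted from the reactant at its lowest located minimum, that is 2.8 kcal/mol higher, in electronic energy in the gas phase. The final level changes functional and basis set at once. With B3LYP-D3(BJ)/def2-SVP as the reference, M06-2X/def2-TZVP//B3LYP-D3(BJ)/def2-SVP gives a barrier, counted from the reactant at its lowest located minimum, that is 5.0 kcal/mol higher, in electronic energy in the gas phase.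

Now I want the barriers themselves, in the same order. The geometry's own level gives a barrier of 18.3 kcal/mol at B3LYP-D3(BJ)/def2-SVP in the gas phase, in electronic energy, above the reactant at its lowest located minimum. The change of basis set brings a barrier of 18.2 kcal/mol at B3LYP-D3(BJ)/6-31G(d)//B3LYP-D3(BJ)/def2-SVP in the gas phase, in electronic energy, above the reactant at its lowest located minimum. Leaving out the dispersion term, I have a barrier of 19.6 kcal/mol at B3LYP/def2-SVP//B3LYP-D3(BJ)/def2-SVP in the gas phase, in electronic energy, above the reactant at its lowest located minimum. The next functional brings a barrier of 18.5 kcal/mol at PBE0-D3(BJ)/def2-SVP//B3LYP-D3(BJ)/def2-SVP in the gas phase, in electronic energy, above the reactant at its lowest located minimum. After that I write down a barrier of 21.1 kcal/mol at ωB97X-D/def2-SVP//B3LYP-D3(BJ)/def2-SVP in the gas phase, in electronic energy, above the reactant at its lowest located minimum. The final entry is a barrier of 23.3 kcal/mol at M06-2X/def2-TZVP//B3LYP-D3(BJ)/def2-SVP in the gas phase, in electronic energy, above the reactant at its lowest located minimum.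

Now the reaction energies, in that order again. The geometry's own level has a reaction energy of -12.3 kcal/mol at B3LYP-D3(BJ)/def2-SVP in the gas phase, in electronic energy, between the reactant and the product, each at its lowest located minimum, and the change of basis set has a reaction energy of -10.9 kcal/mol at B3LYP-D3(BJ)/6-31G(d)//B3LYP-D3(BJ)/def2-SVP in the gas phase, in electronic energy, between the reactant and the product, each at its lowest located minimum. Leaving out the dispersion term, I note a reaction energy of -9.3 kcal/mol at B3LYP/def2-SVP//B3LYP-D3(BJ)/def2-SVP in the gas phase, in electronic energy, between the reactant and the product, each at its lowest located minimum. The next two entries are a reaction energy of -12.7 kcal/mol at PBE0-D3(BJ)/def2-SVP//B3LYP-D3(BJ)/def2-SVP in the gas phase, in electronic energy, between the reactant and the product, each at its lowest located minimum and a reaction energy of -12.9 kcal/mol at ωB97X-D/def2-SVP//B3LYP-D3(BJ)/def2-SVP in the gas phase, in electronic energy, between the reactant and the product, each at its lowest located minimum. I close the list with a reaction energy of -9.1 kcal/mol at M06-2X/def2-TZVP//B3LYP-D3(BJ)/def2-SVP in the gas phase, in electronic energy, between the reactant and the product, each at its lowest located minimum.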